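`O=[C:3]=[CH:1]Cl.COC(C[CH:6]=[O:5])OC`

When a pair like this lands on my desk, I look at what sits on the reacting atoms before I look at anything else. One partner stays the same throughout: chloroketene, `O=[C:3]=[CH:1]Cl`. Its C1 carries the chlorine and one hydrogen, and its C3 carries the ketene oxygen. The other partner is an aldehyde, with one hydrogen on C6 and the carbonyl oxygen O5. In all five aldehydes C6 is joined to a methylene, and the group that varies hangs on that methylene. The variation therefore starts two bonds away from C6 and three bonds away from O5, and C6 itself looks the same in every member.

Written out with its labels, the dimethoxymethyl member runs `O=[C:3]=[CH:1]Cl.COC(C[CH:6]=[O:5])OC>>COC(C[C@@H:6]1[C@@H:1](Cl)[C:3](=O)[O:5]1)OC`. The other four do the same thing with the same labels. Two bonds form, C1-C6 and C3-O5. C1-C3 drops to a single bond, and C6-O5 drops to a single bond. Nothing is lost from either partner, and the product simply holds all the atoms of both. Every product contains a four-membered ring made of three carbons and one oxygen. O5 ends up as the ring oxygen, bonded to both C6 and C3. The ketene oxygen stays outside the ring as a carbonyl oxygen on C3, the chlorine stays on C1, and the side chain stays on C6.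

The aldehydes fall into three groups according to what stands on the methylene. The dimethoxymethyl member `COC(CC=O)OC` and the methoxymethyl member `COCCC=O` put a carbon there, and that carbon bears oxygen: two methoxy groups in the first case, one in the second. The methoxycarbonyloxy member `COC(=O)OCC=O` and the fluoro member `O=CCF` put an electronegative atom straight on the methylene, an oxygen in the first case and a fluorine in the second. The tert-butyl member `CC(C)(C)CC=O` puts a carbon there as well, but that carbon bears three methyl groups, and its side chain is all carbon.

So a few plain questions are open. How high is the barrier in each group? Does the reaction energy move along with it? How long are the two new bonds at the saddle point?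

Energies here follow one convention: barriers are counted from the separated molecules; unless something else is named they are given in electronic energy, in the gas phase, at ωB97M-V/def2-TZVP//B3LYP-D3(BJ)/def2-SVP. Start with the two aldehydes that carry methoxy groups on the carbon beside the methylene: the barrier in electronic energy above the separated molecules at ωB97M-V/def2-TZVP//B3LYP-D3(BJ)/def2-SVP in the gas phase for the dimethoxymethyl member, 15.9 kcal/mol, and that for the methoxymethyl member, 14.9 kcal/mol, are about the same. With an oxygen straight on the methylene, the calculation arrives at a barrier for the methoxycarbonyloxy member of 16.7 kcal/mol in electronic energy above the separated molecules at ωB97M-V/def2-TZVP//B3LYP-D3(BJ)/def2-SVP in the gas phase. Now put fluorine in that place: the highest barrier in electronic energy above the separated molecules at ωB97M-V/def2-TZVP//B3LYP-D3(BJ)/def2-SVP in the gas phase in the series is 18.4 kcal/mol, for the fluoro member. For the all-carbon side chain, the calculated figure is a barrier for the tert-butyl member of 15.7 kcal/mol in electronic energy above the separated molecules at ωB97M-V/def2-TZVP//B3LYP-D3(BJ)/def2-SVP in the gas phase. Those five barriers cover a range of 3.5 kcal/mol between the lowest and the highest value of the barrier in electronic energy above the separated molecules at ωB97M-V/def2-TZVP//B3LYP-D3(BJ)/def2-SVP in the gas phase in the series. For the same transition states the calculation also gives a range of 4.3 kcal/mol between the lowest and the highest value of the barrier in electronic energy above the separated molecules at B3LYP-D3(BJ)/def2-SVP in the gas phase in the series.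

Now the reaction energy. All five reactions build the same ring from the same kinds of bonds, and the side chain is a spectator as drawn. Does the number move from member to member? In rising order of the reaction energy in electronic energy between the separate, relaxed molecules of the two sides at ωB97M-V/def2-TZVP//B3LYP-D3(BJ)/def2-SVP in the gas phase: the dimethoxymethyl member, -40.0 kcal/mol, and the methoxymethyl member, -40.0 kcal/mol, and the fluoro member, -39.9 kcal/mol, and the tert-butyl member, -39.3 kcal/mol, and the methoxycarbonyloxy member, -39.2 kcal/mol, about the same.

Next comes the saddle point itself, one bond at a time. How long is the carbon-carbon contact between C1 and C6 there? In rising order of the length of C1-C6 at the transition state: the methoxycarbonyloxy member, 2.26 Å; the methoxymethyl member, 2.38 Å, and the fluoro member, 2.40 Å, and the dimethoxymethyl member, 2.41 Å, about the same; the tert-butyl member, 2.47 Å. And the contact between C3 and O5? In rising order of the length of C3-O5 at the transition state: the tert-butyl member, 1.66 Å; the dimethoxymethyl member, 1.70 Å, and the methoxymethyl member, 1.72 Å, and the fluoro member, 1.73 Å, about the same; the methoxycarbonyloxy member, 1.87 Å.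

A length in ångström is only one way to follow a new bond, and bond orders offer a second yardstick: bond orders are Wiberg bond orders in the IAO basis, at B3LYP-D3(BJ)/def2-SVP. How far has each new bond come, then, group by group? Among the aldehydes with methoxy groups on the neighbouring carbon, C1-C6 has covered 27% of the way to its product bond order at the transition state of the dimethoxymethyl member, and C3-O5 has covered 49% of the way to its product bond order. Then, on the second of that pair, C1-C6 has covered 28% of the way to its product bond order at the transition state of the methoxymethyl member, and C3-O5 has covered 46% of the way to its product bond order. Turning to the oxygen straight on the methylene, C1-C6 has covered 31% of the way to its product bond order at the transition state of the methoxycarbonyloxy member, and C3-O5 has covered 36% of the way to its product bond order. With fluorine in that place, C1-C6 has covered 28% of the way to its product bond order at the transition state of the fluoro member, and C3-O5 has covered 43% of the way to its product bond order. For the all-carbon side chain, C1-C6 has covered 26% of the way to its product bond order at the transition state of the tert-butyl member, and C3-O5 has covered 50% of the way to its product bond order.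

As for where the saddle point sits on the path from the two partners to the ring, the transition state is early in all five members.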